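`COC(=O)O[C:8]1=[CH:2][CH:3]=[CH:1][C@:7]1(C)[C:9](=O)OC`

A methoxycarbonyloxy group sits on the ring atom C8, and the neighbouring ring atom C7 carries a methyl group and a methyl ester group whose carbonyl carbon is C9: `COC(=O)O[C:8]1=[CH:2][CH:3]=[CH:1][C@:7]1(C)[C:9](=O)OC>>COC(=O)O[C@@:8]1([C:9](=O)OC)[CH:2]=[CH:3][CH:1]=[C:7]1C`. As drawn, from left to right, this step is a [1,5]-sigmatropic shift of an acyl group around a cyclopentadiene ring. The reactant is a five-membered carbon ring with two double bonds, one between C8 and C2 and one between C3 and C1, linked through the single bond C2-C3. The fifth ring atom, C7, is a quaternary stereocentre: its four bonds run to C8, to C1, to the methyl group and to C9. C9 is bonded to a carbonyl oxygen and a methoxy oxygen in addition to C7. C2, C3 and C1 each bear one hydrogen, and none of these hydrogens changes its place. Between the two structures one sigma bond is exchanged for another: C9-C7 breaks and C9-C8 forms. C7 and C8 are directly bonded, and the ring bond between them is drawn single on both sides, so C9 ends on the adjacent ring atom. The ring double bonds are redrawn in the same step: C8-C2 drops to a single bond, C3-C1 drops to a single bond, C2-C3 rises to a double bond and C7-C1 rises to a double bond. The ester group stays whole throughout. The product is again a cyclopentadiene ring, with C8 as its quaternary stereocentre, bearing the oxygen of the methoxycarbonyloxy group and C9 besides its two ring neighbours, while C7 is an alkene carbon that keeps the methyl group. Both barriers count from the reactant at its lowest located minimum, at B3LYP-D3(BJ)/def2-SVP, with geometries and harmonic frequencies of that level, as an ideal gas at 298.15 K and 1 atm; in this class one molecule passes through the saddle point. Added here are the changes in zero-point energy and thermal enthalpy and the entropy term, which is minus the temperature times the change in entropy. The barrier goes from 30.2 kcal/mol in electronic energy to 29.8 kcal/mol in free energy: by -0.4 kcal/mol. 145 reactions of the class are counted: their median correction is -0.6 kcal/mol, and four of five run from -1.4 kcal/mol to +0.1 kcal/mol; here it lies inside that range. Among these reactions a correction of -0.6 kcal/mol brought the electronic barrier to the one in free energy, within a margin of 0.8 kcal/mol, in at least four cases in five. 30.2 kcal/mol less 0.6 kcal/mol leaves 29.6 kcal/mol; computed: 29.8 kcal/mol; the gap, 0.2 kcal/mol, lies inside the margin.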